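Bonds to make in `C[C:5](C)=[S+:4][O-:6].CO/[CH:7]=[CH:9]/C=O>>CO[C@H:7]1[O:6][S:4][C:5](C)(C)[C@@H:9]1C=O`: C5-C9 and O6-C7. None is drawn as breaking outright. As drawn, from left to right, this step is a 1,3-dipolar cycloaddition of a sulfine (a thiocarbonyl oxide) to an alkene. Left side, molecule one is the sulfine, `C[C:5](C)=[S+:4][O-:6]`. C5 carries two methyl groups and a double bond to S4. S4 carries the formal plus charge and a single bond to O6, and O6 carries the formal minus charge. Molecule two is the alkene, `CO/[CH:7]=[CH:9]/C=O`. C7 is the end with the methoxy group and C9 is the end with the formyl group, each with one hydrogen, and those two groups are drawn trans across the double bond. Right side, there is one molecule, `CO[C@H:7]1[O:6][S:4][C:5](C)(C)[C@@H:9]1C=O`, drawn with no formal charges. Its five-membered ring runs O6, S4, C5, C9, C7. C5-S4 drops to a single bond. C9-C7 drops to a single bond. The new bond C5-C9 joins the carbon with the two methyl groups to the carbon with the formyl group. The new bond O6-C7 gives C7 a second oxygen next to the methoxy oxygen. C5 ends up with four neighbours: two methyl carbons, S4 and C9. C7 and C9 are drawn as stereocentres in the product. Reaction energies are differences between the separate, relaxed molecules of the two sides; only the level of the energy changes: the geometries are those of B3LYP-D3(BJ)/def2-SVP; all energies are electronic energies in the gas phase. The reaction energy of this step is -33.5 kcal/mol at B3LYP-D3(BJ)/def2-SVP, -28.0 kcal/mol at ωB97M-V/def2-TZVP; the shift is +5.5 kcal/mol. In this class, with 512 steps counted, the median shift is +8.1 kcal/mol, with eight of ten between +6.5 kcal/mol and +9.6 kcal/mol; among those counted, this step lies under that span. For a further step in this class, add 8.1 kcal/mol to the value at B3LYP-D3(BJ)/def2-SVP, and the result estimates its reaction energy at ωB97M-V/def2-TZVP, give or take 1.6 kcal/mol, as far as that span reaches from the median; the margin tells how well the one level can stand in for the other in this class, not how accurate either is. This step by the rule: -33.5 kcal/mol plus 8.1 kcal/mol comes to -25.4 kcal/mol; the calculation at ωB97M-V/def2-TZVP has -28.0 kcal/mol; 2.6 kcal/mol apart, outside the margin.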